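Let us begin with what the forecaster could see: the structures, the bonds that change, the level, the medium and the question asked. It could see no number of the calculation. We draw the step on the board: `C/[C:6](=[CH:2]/[C:7](C1OCCO1)=[O:4])[O:9][SiH3:1]>>C[C:6](/[CH:2]=[C:7](/C1OCCO1)[O:4][SiH3:1])=[O:9]`.

Reading from left to right, Si1 sits on O9, and O9 sits on C6, which also bears the methyl group. C6 is double-bonded to C2, C2 is joined to C7, and C7 bears O4 as a carbonyl oxygen along with the dioxolane ring. On the right, Si1 sits on O4 and O9 is the carbonyl oxygen. O4-Si1 forms and O9-Si1 breaks. In the drawn structures, C6-O9 and C7-C2 rise to double bonds, while O4-C7 and C2-C6 drop to single bonds.

As drawn, from left to right, this step is a 1,5-shift of a silyl group between the two oxygens of a silyl enol ether of a 1,3-dicarbonyl compound.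

What can somebody make of this with no computer at hand? The forecaster pictured silicon bridging both oxygens at the transition state. It reasoned that silicon would accept such a hypervalent arrangement readily. It thought the conjugated backbone would keep the two oxygens well placed for the transfer. The forecaster argued that the barrier should therefore stay below what a shift at a carbon centre would need. It expected the two bonds to silicon to be close to equal in length, each stretched beyond a normal single bond. The forecaster reasoned that O4-Si1 should be slightly the longer of the two because O4 would have to gain the negative charge. The forecaster concluded that the transition state should sit centrally between the two minima.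

Now we turn to the calculation and take the transition state itself. The calculation locates it with a single imaginary frequency of 240i cm-1. Of the stretching of the two forming and breaking bonds in the imaginary mode, O4-Si1 makes up 50%, and of the stretching of the two forming and breaking bonds in the imaginary mode, O9-Si1 makes up 50%.

We take the bond that breaks next. The reactant holds O9-Si1 at 1.73 Å at the reactant end of the path, and the transition state shows O9-Si1 at 1.90 Å at the transition state. The forecast of 1.92 Å for O9-Si1 was 0.02 Å too long, which counts as a hit.

On the side of O4, the product holds O4-Si1 at 1.72 Å at the product end of the path, and the optimised transition state has O4-Si1 at 1.91 Å at the transition state. The forecast of 1.96 Å for O4-Si1 was 0.05 Å too long, which counts as a hit.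

Next we ask how far the bonds have come. By bond order is meant the Wiberg bond order in the IAO basis, by charge the IAO charge, at B3LYP-D3(BJ)/def2-SVP. The two bonds to silicon show O4-Si1 with a bond order of 0.46 at the transition state and O9-Si1 with a bond order of 0.48. Along the chain, the transition state has C6-O9 with a bond order of 1.39 and C7-C2 with a bond order of 1.38. The other pair shows O4-C7 with a bond order of 1.38 and C2-C6 with a bond order of 1.34.

Back on the board, we write the progress of the two bonds to silicon beside these orders. O4-Si1 stands at 58% of its change in bond order, and O9-Si1 stands at 39% of its change in bond order. The two forming and breaking bonds have made 49% of their change in bond order on average, with a synchronicity of 0.81 at the transition state. On the position of the saddle along the path, the blind forecast that the transition state would be central holds: the transition state is central.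

That leaves the energies. Unless something else is named, an energy here is an electronic energy at ωB97M-V/def2-TZVP on geometries from B3LYP-D3(BJ)/def2-SVP in the gas phase, and a barrier is counted from the minimum at the reactant end of the path. Across the whole step, the calculation has a reaction energy in electronic energy between the minima at the two ends of the path at ωB97M-V/def2-TZVP//B3LYP-D3(BJ)/def2-SVP in the gas phase that comes to -1.4 kcal/mol. For the climb to the transition state, it gives a barrier of 3.3 kcal/mol in electronic energy above the minimum at the reactant end of the path at ωB97M-V/def2-TZVP//B3LYP-D3(BJ)/def2-SVP in the gas phase. The blind forecast of 14.0 kcal/mol for the barrier in electronic energy above the minimum at the reactant end of the path at ωB97M-V/def2-TZVP//B3LYP-D3(BJ)/def2-SVP in the gas phase was 10.7 kcal/mol too high.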